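The question is which bonds change between the labelled atoms of `CO[C:3](C)=[C:9]=O.FC(F)[CH:8]=[O:7]>>CO[C@@:3]1(C)[C:9](=O)[O:7][C@H:8]1C(F)F`, and what stands at those atoms on each side. C3 of the ketene `CO[C:3](C)=[C:9]=O` carries a methoxy group and a methyl group and is doubly bonded to C9, which is in turn doubly bonded to an unlabelled oxygen. C8 of the aldehyde `FC(F)[CH:8]=[O:7]` carries a difluoromethyl group and one hydrogen and is doubly bonded to O7. As drawn, from left to right, this step is a [2+2] cycloaddition of a ketene with a carbonyl compound to a beta-lactone. The product side is the single molecule `CO[C@@:3]1(C)[C:9](=O)[O:7][C@H:8]1C(F)F`. The new bonds on that side are C3-C8 and C9-O7. C3-C9 drops to a single bond, and C8-O7 drops to a single bond. The ring in the product has four atoms: C3, C9, O7 and C8. The four neighbours of C3 are the methoxy oxygen, the methyl carbon, C9 and C8. The four neighbours of C8 are O7, C3, the difluoromethyl carbon and the hydrogen. The three neighbours of C9 are C3, O7 and the carbonyl oxygen. C3 and C8 are stereocentres of the product, which is drawn with a defined configuration at each. The two levels differ in how the energy is computed, not in the structures: the geometries are those of B3LYP-D3(BJ)/def2-SVP; by reaction energy is meant the difference between the separate, relaxed molecules of the two sides; all energies are electronic energies in the gas phase. The reaction energy of this step is -46.3 kcal/mol at M06-2X/def2-TZVP, -47.9 kcal/mol at ωB97M-V/def2-TZVP; the shift is -1.6 kcal/mol. Among the 383 steps counted for this class, the shift has its median at -1.7 kcal/mol; -2.2 kcal/mol to -1.2 kcal/mol holds eight of ten; this step is among those counted and lies inside that span. For a further step of this class, the estimate of the reaction energy at ωB97M-V/def2-TZVP is the value at M06-2X/def2-TZVP less 1.7 kcal/mol, usually to within 0.5 kcal/mol (how far that span reaches from its median); that margin is on the change of level alone. For this step the rule yields -46.3 kcal/mol less 1.7 kcal/mol, that is -48.0 kcal/mol, where ωB97M-V/def2-TZVP gives -47.9 kcal/mol; the two values lie 0.1 kcal/mol apart, inside the margin.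

How often such an estimate holds was counted on some computed cases of the class; for further cases it may hold less often.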